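What exactly is meant by the barrier of this step, and how many numbers can it have?

Let us begin with the drawing: `CC(C)/[CH:3]=[S+:7]/[O-:8].c1coc([C:1]#[CH:6])n1>>CC(C)[C@H:3]1[S:7][O:8][C:1](c2ncco2)=[CH:6]1`. C3 carries an isopropyl group and one hydrogen, and it is joined to S7, which in turn bears O8. On the alkyne, C1 carries the oxazole ring and C6 is the terminal carbon with its hydrogen.

The step drawn here, read from left to right, is a 1,3-dipolar cycloaddition of a sulfine (a thiocarbonyl oxide) to an alkyne.

Two bonds form, C3-C6 and O8-C1, and the product is a ring of five atoms. C3-S7 drops to a single bond, and C6-C1 is drawn as a double bond in the product.

Here is how a forecast from the structures alone ran. The forecaster reasoned that a sulfine is only a moderately reactive partner. It thought an alkyne a stiffer partner than an alkene. It expected a barrier in the ordinary range for such a step. The forecaster argued that two new bonds replace the alkyne pi bond and the carbon-sulfur pi bond. It reasoned that the charge-separated sulfine is neutralised and that the double bond of the product stays conjugated with the oxazole ring. It expected the weak sulfur-oxygen single bond of the ring to temper this. Overall the step should run strongly downhill.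

Now for a number, and a convention comes with it: unless something else is named, an energy here is an electronic energy at ωB97M-V/def2-TZVP on geometries from B3LYP-D3(BJ)/def2-SVP in the gas phase, and a barrier is counted from the separated molecules. The saddle point of this step stands at a barrier of 20.8 kcal/mol in electronic energy above the separated molecules at ωB97M-V/def2-TZVP//B3LYP-D3(BJ)/def2-SVP in the gas phase. On that height, the blind forecast of 19.0 kcal/mol for the barrier in electronic energy above the separated molecules at ωB97M-V/def2-TZVP//B3LYP-D3(BJ)/def2-SVP in the gas phase came out 1.8 kcal/mol too low, which counts as a hit.

The count can also start elsewhere, and the calculation then gives a barrier of 26.8 kcal/mol in electronic energy above the complex of the two partners at ωB97M-V/def2-TZVP//B3LYP-D3(BJ)/def2-SVP in the gas phase. For the method of the geometries, counted from the complex of the two partners the barrier in electronic energy at B3LYP-D3(BJ)/def2-SVP in the gas phase is 9.0 kcal/mol higher than counted from the separated molecules. Keep basis-set superposition in mind: with a double-zeta basis, partners that sit close use each other's basis functions, so the complex and the saddle point both come out a few kcal/mol too low relative to the separated molecules.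

Next, keep the geometries and change the method. On the geometries optimised at B3LYP-D3(BJ)/def2-SVP, the saddle point's and those of the minima on both sides, the barrier in electronic energy above the separated molecules in the gas phase comes to 9.3 kcal/mol at B3LYP-D3(BJ)/def2-SVP, 16.3 kcal/mol at B3LYP-D3(BJ)/def2-TZVP, 15.1 kcal/mol at ωB97X-D/def2-SVP and 20.8 kcal/mol at ωB97M-V/def2-TZVP. On the basis-set side, set against B3LYP-D3(BJ)/def2-SVP, B3LYP-D3(BJ)/def2-TZVP//B3LYP-D3(BJ)/def2-SVP raises the barrier, counted from the separated molecules, by 6.9 kcal/mol, both in electronic energy in the gas phase. On the functional side, set against B3LYP-D3(BJ)/def2-SVP, ωB97X-D/def2-SVP//B3LYP-D3(BJ)/def2-SVP raises the barrier, counted from the separated molecules, by 5.7 kcal/mol, both in electronic energy in the gas phase.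

Last comes the surrounding medium, treated by continuum models. In one solvent, going from the gas phase to a conductor-like polarizable continuum model of acetonitrile at B3LYP-D3(BJ)/def2-SVP, in electronic energy, moves the barrier, counted from the separated molecules, by 1.0 kcal/mol, which counts as about the same, and going from the gas phase to the SMD (solvation model based on density) continuum model of acetonitrile at B3LYP-D3(BJ)/def2-SVP, in electronic energy, moves the barrier, counted from the separated molecules, by 0.3 kcal/mol, which counts as about the same. In the other, going from the gas phase to a conductor-like polarizable continuum model of toluene at B3LYP-D3(BJ)/def2-SVP, in electronic energy, moves the barrier, counted from the separated molecules, by 0.6 kcal/mol, which counts as about the same, and going from the gas phase to the SMD (solvation model based on density) continuum model of toluene at B3LYP-D3(BJ)/def2-SVP, in electronic energy, moves the barrier, counted from the separated molecules, by 0.6 kcal/mol, which counts as about the same.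

That leaves the place where the step leads. This step has a reaction energy in electronic energy between the separate, relaxed molecules of the two sides at ωB97M-V/def2-TZVP//B3LYP-D3(BJ)/def2-SVP in the gas phase that comes to -55.7 kcal/mol. The blind forecast of -38.0 kcal/mol for the reaction energy in electronic energy between the separate, relaxed molecules of the two sides at ωB97M-V/def2-TZVP//B3LYP-D3(BJ)/def2-SVP in the gas phase came out 17.7 kcal/mol too high. The path has a reaction energy in electronic energy between the minima at the two ends of the path at ωB97M-V/def2-TZVP//B3LYP-D3(BJ)/def2-SVP in the gas phase that comes to -49.7 kcal/mol. The step also has a reaction energy in electronic energy between the minima at the two ends of the path at B3LYP-D3(BJ)/def2-SVP in the gas phase that comes to -59.1 kcal/mol.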